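`C/[CH:1]=[CH:5]/CO.Fc1cc(F)cc([C:4](=[O:10])[O:3][OH:9])c1>>C[C@@H:1]1[C@@H:5](CO)[O:9]1.Fc1cc(F)cc([C:4]([OH:10])=[O:3])c1`

`C/[CH:1]=[CH:5]/C.Fc1cc(F)cc([C:4](=[O:10])[O:3][OH:9])c1>>C[C@@H:1]1[C@@H:5](C)[O:9]1.Fc1cc(F)cc([C:4]([OH:10])=[O:3])c1`

Taken from left to right as drawn, the one reaction is an epoxidation of an alkene by a peracid (the Prilezhaev reaction) and so is the other.

The single change between the two structures is the group on C5: the hydroxymethyl member carries a hydroxymethyl group there, and the methyl member carries a methyl group. Apart from that group, one account of the drawing serves for both members. On the left-hand side stand two molecules: the alkene, with a double bond between C1 and C5, and the peracid, whose aryl ring carries two fluorines. In the peracid, C4 holds O10 by a double bond and O3 by a single bond, and the chain runs on from O3 to O9 and ends in H9. On the right-hand side stand an epoxide and the carboxylic acid with that same aryl ring. The epoxide is a three-membered ring. The right-hand side has three bonds that the left-hand side lacks: C1-O9 and C5-O9, which close the ring, and H9-O10, which gives the acid its hydroxyl group. O9-H9 and O9-O3 are gone. C1-C5 drops to a single bond, C4-O10 drops to a single bond, and O3-C4 rises to a double bond. On the left-hand side the changed group stands directly on C5, an alkene carbon whose bonds change. On the right-hand side it stands on C5 again, now a ring carbon of the epoxide. No bond inside the group itself forms or breaks.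

Both reaction energies are defined alike: the difference between the separate, relaxed molecules of the two sides, with the left-hand side subtracted; two reaction energies within 1.0 kcal/mol of each other are too close to call; otherwise the more negative one is named as the lower; in the solvent model no structure is relaxed again: reactants and products stand as optimised in the gas phase; only the medium changes; the reaction energies stay electronic and at B3LYP-D3(BJ)/def2-SVP.

In the gas phase the hydroxymethyl member shows a reaction energy of -54.0 kcal/mol, the methyl member one of -51.6 kcal/mol; the difference comes to 2.4 kcal/mol, and the lower value belongs to the hydroxymethyl member.

For the reaction energy in a conductor-like polarizable continuum model of toluene the calculation returns -55.0 kcal/mol for the hydroxymethyl member and -53.4 kcal/mol for the methyl member; the two differ by 1.6 kcal/mol, with the hydroxymethyl member the lower.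

The difference, the methyl member's reaction energy less the hydroxymethyl member's, is what a formal exchange would cost or give: the methyl member's reaction forwards together with the hydroxymethyl member's backwards.

On going from the gas phase to the conductor-like model of toluene the reaction energy of the hydroxymethyl member shifts by -1.0 kcal/mol, the one of the methyl member by -1.8 kcal/mol; the difference reads +2.4 kcal/mol in the gas phase and +1.6 kcal/mol in the conductor-like model of toluene and so changes by 0.8 kcal/mol.

For 570 pairs from 412 reactions of the class, signs aside, the median is 1.5 kcal/mol for a reaction energy's shift and 0.2 kcal/mol for a difference's change, and 0.5 kcal/mol bounds the change in eight pairs out of ten; ranking is possible in the gas phase for 314 pairs: in the conductor-like model of toluene the ranking comes out the same in 302, opposite in none, too close to call in 12; this pair is part of that count.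

For one more pair from the class, take the difference as it stands in the gas phase and use that value in the conductor-like model of toluene: eight pairs out of ten stay within 0.5 kcal/mol; of the 314 ranked pairs the ranking survives in 302; the 0.2 kcal/mol of a difference compares with 1.5 kcal/mol for a reaction energy on its own: at least double; the counts compare one setting with the other and give no verdict on the continuum model.

Held against that rule, this pair's difference changes by 0.8 kcal/mol, outside the rule's 0.5 kcal/mol; the ranking is the same both times: the hydroxymethyl member lies lower in the gas phase and in the conductor-like model of toluene.

How often such an estimate holds was counted on some computed cases of the class; for further cases it may hold less often.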